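Can you tell me which bonds have to be made and broken in `COC(=O)[C:3](C)=[N+:2]=[N-:4].Cl[C:7]#[CH:6]>>COC(=O)[C@:3]1(C)[N:2]=[N:4][CH:6]=[C:7]1Cl`, and what barrier the step has?

Two bonds have to be made, C3-C7 and N4-C6, and as drawn no bond is broken outright: C3-N2 drops to a single bond, and C7-C6 drops from a triple to a double bond. As drawn, from left to right, this step is a 1,3-dipolar cycloaddition of a diazo compound to an alkyne.

Now take the two molecules in turn. The diazo compound has its carbon end at C3. That atom carries a methyl group and a methyl ester group, attached through the ester's carbonyl carbon, and it is double-bonded to N2. N2 is the middle atom of the diazo unit and bears the formal positive charge; N4 is the terminal atom and bears the formal negative charge. N2-N4 is drawn as a double bond on both sides of the arrow. The alkyne has two carbons: C7 bears a chlorine atom and C6 bears a hydrogen atom. The labels fix how the partners meet as drawn: C3 is joined to the chlorine-bearing C7, and the terminal nitrogen N4 is joined to the hydrogen-bearing C6.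

What is new in the product is a five-membered ring of C3, N2, N4, C6 and C7, with no formal charges left. C3 now bears four single bonds, to the methyl group, the ester group, N2 and C7, and is drawn as a stereocentre with one configuration.

On geometries from B3LYP-D3(BJ)/def2-SVP throughout: electronic energies in the gas phase, with barriers from the separated molecules. 19.3 kcal/mol at M06-2X/def2-TZVP, 17.2 kcal/mol at ωB97M-V/def2-TZVP: this step's barrier moves by -2.1 kcal/mol between the two. The 226 steps of its class computed alike show -1.9 kcal/mol in the median for that change, eight of ten between -2.4 kcal/mol and -1.4 kcal/mol: this step lies inside that span. A next step of this class computed alike: its barrier at M06-2X/def2-TZVP plus the class's median, give or take 0.5 kcal/mol, is what to expect at ωB97M-V/def2-TZVP: it held in eight of ten or more of these steps. This step's own sum, 17.4 kcal/mol, misses its barrier at ωB97M-V/def2-TZVP by 0.2 kcal/mol: within the allowance.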